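On seeing the structures, the forecaster thought of a ring opening in which water adds across one bond of a three-membered ring. What do the structures themselves say? The reactants are `CC(N)[CH:2]1C[CH2:7]1` and `[OH2:5]`, and the product is the single molecule `CC(N)[CH2:2]C[CH2:7][OH:5]`. Four bonds change. C7-C2 breaks and O5-H5 breaks. C7-O5 forms and C2-H5 forms. The four reacting atoms make a ring of four atoms at the transition state.

How high should such a barrier be? The forecaster reasoned that water would be a poor nucleophile and a poor acid without any medium around it. It reasoned that the ring bond would have no polarity to direct the attack. The forecaster thought that the group on C2 could help only slightly, since its amino group was thought to stand too far off to take part. It expected the opening of the ring to pay back part of the cost of stretching two bonds at once, and it expected a very high barrier all the same.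

What should the saddle point look like? The forecaster expected the carbon-oxygen bond to be quite long there. It expected the bond of water to be only moderately stretched, since the hydrogen transfer should come after the motion of the heavy atoms. The forecaster judged that the product would be strongly favoured, and it weighed that pull against the extent of bond breaking. Its guess was a central transition state.

Before any number can be weighed, one has to know where it comes from. The RGD1 data set gives the saddle point and the energies: electronic energies at B3LYP-D3/TZVP in the gas phase, each side as the set optimised it, each molecule on its own. Ours, on the set's geometries, are the bond orders (Wiberg, IAO basis) and the IAO charges, at B3LYP-D3(BJ)/def2-SVP. The set assigned the saddle point to this reaction with a trained classifier, and it reports no path followed from it at a DFT level.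

What are the distances in the four-membered ring? The calculation gives 1.20 Å for C2-H5 and 2.38 Å for C7-O5 and 1.46 Å for O5-H5 and 2.06 Å for C7-C2 at the transition state. How much bonding goes with these distances? The calculation gives O5-H5 with a bond order of 0.24 and C7-C2 with a bond order of 0.29 for the two bonds that break. For the two that form: the bond order of C2-H5 at the transition state, 0.62, is larger than that of C7-O5, 0.38. How far has each bond changed? On the breaking pair: O5-H5 has made 73% of its change in bond order at the transition state, and C7-C2 has made 70% of its change in bond order. On the forming pair: C2-H5 has made 67% of its change in bond order, and C7-O5 has made 39% of its change in bond order. Over all of them, the four forming and breaking bonds have made 62% of their change in bond order on average. The guess that the hydrogen transfer would come after the motion of the heavy atoms does not hold: the transfer is about level with C7-C2 breaking and well ahead of C7-O5 forming. Where does the charge sit? The calculation puts -0.83 e on O5 and -0.24 e on C2.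

How high is the climb? The calculation gives a barrier of 73.9 kcal/mol above the separate reactants. What separates the two sides? The calculation gives a -25.0 kcal/mol reaction energy. For the way back it gives a reverse barrier of 98.8 kcal/mol above the product.

Now the verdicts, item by item. On the height: the blind forecast of 60.0 kcal/mol for the barrier was 13.9 kcal/mol too low. On the carbon-oxygen distance: the blind forecast of 2.00 Å for C7-O5 at the transition state was 0.38 Å too short. On the bond of water: the forecast of 1.20 Å for O5-H5 was 0.26 Å too short. On the place of the saddle point: the blind forecast that the transition state would be central does not hold: the saddle point is late. A second calculation, at the more reliable ωB97M-V/def2-TZVP//B3LYP-D3(BJ)/def2-SVP and with each molecule at its lowest located minimum, gives this step a forward barrier of 82.4 kcal/mol.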